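Structures first, as drawn: `Clc1ccccc1-[c:8]1cc[c:3]([O:10][CH2:6][CH:7]=[CH2:2])[cH:1][cH:4]1>>Clc1ccccc1[C:8]1=[CH:4][C@@H:1]([CH2:2][CH:7]=[CH2:6])[C:3](=[O:10])C=C1`. O10 sits on ring carbon C3 and carries the allyl chain, with C6 as the methylene end on oxygen, C7 in the middle and C2 as the far methylene end. C1 is the ring carbon next to C3 and bears a hydrogen. C4 is the other ring neighbour of C1, and C8, next to C4 and across the ring from C3, carries the chlorophenyl group. As drawn, from left to right, this step is a Claisen-type [3,3]-sigmatropic rearrangement of an allyl vinyl or allyl aryl ether, sulfide or amine. C1-C2 forms and O10-C6 breaks. In the drawn product, C3-O10 rises to a double bond, C6-C7 rises to a double bond and C4-C8 rises to a double bond. C7-C2 drops to a single bond, C1-C3 drops to a single bond and C1-C4 drops to a single bond. The transition state on this path is a boat, with six of the labelled atoms in its ring.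

The forecaster reasoned that the ring would partly give up its aromatic character on the way to the saddle point, and that this would push the barrier up. It thought a boat would cost more than a chair. The forecaster judged the chlorophenyl group on C8 too remote to move either barrier or driving force. The forecaster argued that the new carbon-oxygen double bond and the new carbon-carbon bond would favour the product, but that the lost aromatic character would largely offset this. It concluded that the product would lie below the reactant.

Time to fix the convention. The setting, unless another is named: electronic energy, ωB97M-V/def2-TZVP//B3LYP-D3(BJ)/def2-SVP, the gas phase, with a barrier measured from the reactant at its lowest located minimum. The climb to the saddle point comes out as a 44.5 kcal/mol barrier in electronic energy above the reactant at its lowest located minimum at ωB97M-V/def2-TZVP//B3LYP-D3(BJ)/def2-SVP in the gas phase. The blind forecast of 37.0 kcal/mol for the barrier in electronic energy above the reactant at its lowest located minimum at ωB97M-V/def2-TZVP//B3LYP-D3(BJ)/def2-SVP in the gas phase came out 7.5 kcal/mol too low.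

Next, the same structures under other levels. Keeping the structures of the saddle point and of the minima on both sides as B3LYP-D3(BJ)/def2-SVP gave them, the barrier in electronic energy above the reactant at its lowest located minimum in the gas phase is 36.8 kcal/mol at B3LYP-D3(BJ)/def2-SVP, 35.7 kcal/mol at B3LYP-D3(BJ)/6-31G(d), 35.0 kcal/mol at B3LYP-D3(BJ)/def2-TZVP, 41.0 kcal/mol at PBE0-D3(BJ)/def2-SVP and 44.5 kcal/mol at ωB97M-V/def2-TZVP. Now each against the level that supplied the geometries. Going from B3LYP-D3(BJ)/def2-SVP to B3LYP-D3(BJ)/6-31G(d)//B3LYP-D3(BJ)/def2-SVP, in electronic energy in the gas phase, lowers the barrier, counted from the reactant at its lowest located minimum, by 1.1 kcal/mol. With the larger basis, going from B3LYP-D3(BJ)/def2-SVP to B3LYP-D3(BJ)/def2-TZVP//B3LYP-D3(BJ)/def2-SVP, in electronic energy in the gas phase, lowers the barrier, counted from the reactant at its lowest located minimum, by 1.8 kcal/mol. With a change of functional, going from B3LYP-D3(BJ)/def2-SVP to PBE0-D3(BJ)/def2-SVP//B3LYP-D3(BJ)/def2-SVP, in electronic energy in the gas phase, raises the barrier, counted from the reactant at its lowest located minimum, by 4.2 kcal/mol.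

Two solvents, with two continuum models each, come last. Going from the gas phase to a conductor-like polarizable continuum model of acetonitrile at B3LYP-D3(BJ)/def2-SVP, in electronic energy, lowers the barrier, counted from the reactant at its lowest located minimum, by 1.7 kcal/mol. With the other model, going from the gas phase to the SMD (solvation model based on density) continuum model of acetonitrile at B3LYP-D3(BJ)/def2-SVP, in electronic energy, moves the barrier, counted from the reactant at its lowest located minimum, by 0.9 kcal/mol: the two values count as about the same. Second solvent, same two models. Going from the gas phase to a conductor-like polarizable continuum model of toluene at B3LYP-D3(BJ)/def2-SVP, in electronic energy, moves the barrier, counted from the reactant at its lowest located minimum, by 0.9 kcal/mol: the two values count as about the same. With the other model, going from the gas phase to the SMD (solvation model based on density) continuum model of toluene at B3LYP-D3(BJ)/def2-SVP, in electronic energy, moves the barrier, counted from the reactant at its lowest located minimum, by 0.5 kcal/mol: the two values count as about the same.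

Where does the step lead? The path ends with a reaction energy that comes to 10.6 kcal/mol in electronic energy between the minima at the two ends of the path at ωB97M-V/def2-TZVP//B3LYP-D3(BJ)/def2-SVP in the gas phase. The step shows a reaction energy that comes to 12.1 kcal/mol in electronic energy between the minima at the two ends of the path at B3LYP-D3(BJ)/def2-SVP in the gas phase. The calculation also has a reaction energy that comes to 8.5 kcal/mol in electronic energy between the reactant and the product, each at its lowest located minimum at ωB97M-V/def2-TZVP//B3LYP-D3(BJ)/def2-SVP in the gas phase. The blind forecast of -10.0 kcal/mol for the reaction energy in electronic energy between the reactant and the product, each at its lowest located minimum at ωB97M-V/def2-TZVP//B3LYP-D3(BJ)/def2-SVP in the gas phase came out 18.5 kcal/mol too low.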